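Take this the way you take a scheme on the board. The forecaster could see the two structures, the bonds that change, the level and the medium, and could see none of the calculation's numbers. Nothing on the page says how high the barrier is, or how long the new bonds are at the transition state. The drawing is `C/[N+:6]([CH2-:9])=[CH:3]/[C:1](C)=O.C/[CH:2]=[CH:7]\C=O>>C[N:6]1[CH2:9][C@@H:7](C=O)[C@@H:2](C)[C@H:3]1[C:1](C)=O`.

The step drawn here, read from left to right, is a 1,3-dipolar cycloaddition of an azomethine ylide to an alkene.

Partner A is `[CH2-:9]/[N+:6](C)=[CH:3]\[C:1](C)=O`, which bears C1, C3, N6 and C9, and partner B is `C/[CH:2]=[CH:7]\C=O`, which bears C2 and C7.

Read the drawing atom by atom. N6 carries a methyl group and stands between C3 and C9. C9 is a plain methylene end, while C3 carries the acetyl group through C1. On the other molecule, C7 carries the formyl group and C2 carries a methyl group. The new bonds are C3-C2 and C9-C7, and C2-C7 and C3-N6 each drop to a single bond. The product is a five-membered ring with one nitrogen in it.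

The forecaster reasoned that C9 was the more electron-rich end of the dipole. It argued that the acetyl group on C3 would spread the charge at that end and take up more room. It judged that both ends of C9-C7 were small, so that bond should be the shorter one at the transition state. One would expect C3-C2 to stay clearly longer there, since it would join two substituted carbons.

For the barrier, the forecaster argued that the enal should make a good partner for the ylide. It thought that the acetyl group would take some energy out of the dipole and leave it reactive enough. The forecaster concluded that bond making should be only partly advanced at the saddle point. The transition state should then sit on the early side of the path.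

Now to the energies, and first to how high the climb is. Unless something else is named, barriers are counted from the separated molecules and given in electronic energy, in the gas phase, at ωB97M-V/def2-TZVP//B3LYP-D3(BJ)/def2-SVP. Over the whole step, the calculation gives a reaction energy of -54.1 kcal/mol in electronic energy between the separate, relaxed molecules of the two sides at ωB97M-V/def2-TZVP//B3LYP-D3(BJ)/def2-SVP in the gas phase. Starting from the pair already sitting together, the climb comes out as a 10.3 kcal/mol barrier in electronic energy above the complex of the two partners at ωB97M-V/def2-TZVP//B3LYP-D3(BJ)/def2-SVP in the gas phase. A second method gives an 8.6 kcal/mol barrier in electronic energy above the separated molecules at B3LYP/6-31G(d)//B3LYP-D3(BJ)/def2-SVP in the gas phase. The main figure for the step is a 1.1 kcal/mol barrier in electronic energy above the separated molecules at ωB97M-V/def2-TZVP//B3LYP-D3(BJ)/def2-SVP in the gas phase. The blind forecast of 8.5 kcal/mol for the barrier in electronic energy above the separated molecules at ωB97M-V/def2-TZVP//B3LYP-D3(BJ)/def2-SVP in the gas phase turned out 7.4 kcal/mol too high.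

Next come the two new bonds in the optimised structure. One contact is a C3-C2 distance of 2.39 Å at the transition state. The forecast of 2.45 Å for C3-C2 turned out 0.06 Å too long, which counts as a hit. The other contact is a C9-C7 distance of 2.22 Å. The forecast of 2.15 Å for C9-C7 turned out 0.07 Å too short, which counts as a hit. For scale, the finished ring has a C3-C2 distance of 1.55 Å at the product end of the path and a C9-C7 distance of 1.56 Å.

That leaves the question of how far the bonds have come. Charges are IAO charges and bond orders are Wiberg bond orders in the IAO basis, at B3LYP-D3(BJ)/def2-SVP. Between the partners, partner A has given up 0.15 e of charge at the transition state, and partner B has taken up 0.15 e of charge at the transition state. For the new bonds, the calculation has a C3-C2 bond order of 0.32 at the transition state and a C9-C7 bond order of 0.34. Among the bonds already present in the partners, the same structure has a C2-C7 bond order of 1.44, a C9-N6 bond order of 1.36 and a C3-C1 bond order of 1.15. In terms of progress, C3-C2 stands at 32% of its change in bond order, and C9-C7 stands at 35% of its change in bond order. The two forming bonds have made 33% of their change in bond order on average. The blind forecast that the transition state would be early holds: the saddle point is early.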